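At the reactant end of the path, before any bond has started to change, there are two separate molecules. The reaction as drawn is `CC(=O)[C:6](C)=[N+:3]=[N-:7].[CH:1]#[CH:2]>>CC(=O)[C@@:6]1(C)[N:3]=[N:7][CH:2]=[CH:1]1`. The step drawn here, read from left to right, is a 1,3-dipolar cycloaddition of a diazo compound to an alkyne. The diazo compound is `CC(=O)[C:6](C)=[N+:3]=[N-:7]`, and the alkyne is `[CH:1]#[CH:2]`. In the diazo compound the three atoms C6, N3 and N7 form a chain: a double bond joins C6 to N3, and a double bond joins N3 to N7. As drawn, N3 bears the positive formal charge and N7 the negative one. C6 holds two groups, a methyl group and an acetyl group, and the carbonyl carbon of the acetyl group is bonded directly to C6. N3 and N7 bear no substituent. In the alkyne a triple bond joins C1 to C2, and each of these carbons holds one hydrogen and no other group. As drawn, the two alkyne carbons are alike, and the labels alone tell them apart.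

Two bonds must form to join the molecules. C6-C1 forms at one end of the diazo chain, and N7-C2 forms at the other end. C6-N3 drops to a single bond, and C1-C2 drops to a double bond. N3-N7 is drawn as a double bond on both sides of the arrow. The product is `CC(=O)[C@@:6]1(C)[N:3]=[N:7][CH:2]=[CH:1]1`, in which C6, N3, N7, C2 and C1, in that order, make a ring of five atoms. Both formal charges are gone from the drawing of the product. C1 and C2 each still hold one hydrogen. C6 is now a ring carbon with four single bonds: to N3, to C1, to the methyl group and to the acetyl group. These four neighbours are all different, and the product is drawn as one of its two mirror forms at C6. The carbon-oxygen double bond of the acetyl group is drawn the same on both sides.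

At the saddle point the reacting atoms C6, N3, N7, C2 and C1 form a ring of five atoms. One forming bond, C6-C1, reaches the carbon that bears the methyl and acetyl groups. The other, N7-C2, joins the unsubstituted terminal nitrogen to a carbon that holds one hydrogen.

A bond's progress is the share made of its change in Wiberg bond order from end to end of the path; the energies, electronic, in the gas phase, at B3LYP-D3(BJ)/def2-SVP, count from the complex of the two partners. The step has a barrier of 17.7 kcal/mol and a reaction energy of -42.1 kcal/mol. The saddle point has C6-C1 at 2.21 Å (bond order 0.31) and N7-C2 at 2.25 Å (bond order 0.29). 28%: so far, on the mean, the two forming bonds have come at the saddle point; over 233 steps of the class, computed alike, the median is 27%, and the middle eight tenths run from 23% to 30%: this step lies inside that span. These steps split at their median reaction energy, -44.0 kcal/mol: the more downhill half has its saddle points at a median of 25%, the other half at 28%: in this class the bonds have come less far at the saddle points of the more downhill steps; this step is of the less downhill half. Three classes computed alike, in the order of their median reaction energies, each with that median and with the median of how far the bonds have come at its saddle points: this step's class, 233 steps: -44.0 kcal/mol, 27%; a 6 pi electrocyclic ring closure, 174 steps: -22.7 kcal/mol, 40%; a Nazarov cyclisation, 34 steps: -2.8 kcal/mol, 45%. On a next step of this step's class allow for 4 points to either side of the class's median: eight of ten or more of its steps lie within that; less far the more downhill that next step is.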